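The bonds to make in `F[C:5]([CH:4]=[CH2:7])=[CH2:6].N#C[C:3]#[C:2]C#N>>N#C[C:3]1=[C:2](C#N)[CH2:6][C:5](F)=[CH:4][CH2:7]1` are C7-C3 and C6-C2, two new carbon-carbon single bonds that join the ends of a four-carbon chain to the two alkyne carbons of the other molecule, and no bond breaks outright. One molecule is a butadiene carrying a single fluorine: C6 and C7 are its methylene ends, the fluorine sits on the inner carbon C5, right beside C6, and the other inner carbon, C4, bears a hydrogen and stands next to C7. The other molecule is dicyanoacetylene, whose triple bond C3-C2 has one cyano group on each carbon. In the same step, C5-C6 and C7-C4 each drop to a single bond, C4-C5 rises to a double bond, and C3-C2 drops to a double bond. The product carries a new ring of six carbons. C6 and C7 are now ring methylene groups, each bonded to a carbon that bears a cyano group, and the fluorine stands on a ring double bond at C5.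

36 reactions that we have computed ourselves make up a card (the numbers of one class's reactions, counted together) of this reaction's class: each is, as drawn, a Diels-Alder reaction with an alkyne as the dienophile; without exception they pair cyanoacetylene or dicyanoacetylene with a cyclopentadiene or a furan that bears one group, or with a 1,3-butadiene that bears one or two groups; they have 10 to 11 non-hydrogen atoms in all. At ωB97M-V/def2-TZVP//B3LYP-D3(BJ)/def2-SVP in the gas phase, all energies are electronic; a barrier counts from the separated molecules. The card's barriers: median 17.5 kcal/mol; eight in ten from 15.7 kcal/mol to 22.2 kcal/mol. With each member left out in turn, the median of the others misses its barrier by 2.0 kcal/mol on the mean and comes within two kcal/mol for 64% of them. For this reaction the estimate, the median of the other members, is 17.5 kcal/mol. This reaction's calculated barrier is 17.4 kcal/mol. Against the card's middle eight tenths this barrier lies inside the span. The estimate missed by 0.1 kcal/mol, too high; that is smaller than the card's mean error of 2.0 kcal/mol. The card tells the two forming bonds by their length: in each of its reactions the shorter one and the longer one; at the saddle point, the shorter forming bond (C6-C2 here) spans 1.97 Å to 2.21 Å over the card's middle eight tenths, is estimated at 2.07 Å and calculated at 2.26 Å; the longer forming bond (C7-C3 here) spans 2.37 Å to 2.76 Å over the card's middle eight tenths, is estimated at 2.52 Å and calculated at 2.37 Å.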